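In `C[S@@:1]([CH2:2][C:9](c1ccccc1Cl)=[CH2:8])=[O:7]>>C[S:1][O:7][CH2:8][C:9](c1ccccc1Cl)=[CH2:2]`, the bond to be made is C8-O7 and the bond to be broken is C2-S1. The step drawn here, read from left to right, is a [2,3]-sigmatropic rearrangement of an allylic sulfoxide or selenoxide (the Mislow-Evans type). The reactant `[CH2:8]=[C:9]([CH2:2][S@:1](C)=[O:7])c1ccccc1Cl` is a sulfoxide: S1 carries a methyl group, O7 and the methylene carbon C2, and it is drawn as a stereocentre. C2 is joined to C9, which bears an ortho-chlorophenyl group and a double bond to the terminal methylene carbon C8. C2 and C8 each carry two hydrogens, and C9 carries none. The product `[CH2:2]=[C:9]([CH2:8][O:7][S:1]C)c1ccccc1Cl` is a sulfenate ester, in which O7 links S1 to C8 by single bonds and S1 has no stereo mark. Across the step, S1-O7 drops to a single bond, C8-C9 drops to a single bond, and C9-C2 rises to a double bond. C2, bonded to S1 in the reactant, ends as the terminal methylene carbon of the product. At the saddle point the reacting atoms S1, O7, C8, C9 and C2 form a ring of five atoms. Barriers are heights above the reactant at its lowest located minimum; every barrier here is an electronic energy at B3LYP-D3(BJ)/def2-SVP; nothing was optimised in a solvent model: the gas-phase geometries are kept, and the energy in such a model is computed on them as they are. This step's barrier stands at 13.1 kcal/mol in the gas phase and at 14.6 kcal/mol in a conductor-like polarizable continuum model of toluene: a change of +1.5 kcal/mol. Looking at all 157 counted steps of this class, the median shift of the barrier is +1.5 kcal/mol; eight of ten lie between +1.0 kcal/mol and +1.8 kcal/mol; this step, itself counted, lies within that span. If a further step of this class is in question, the barrier in the conductor-like model of toluene is estimated as the one in the gas phase plus 1.5 kcal/mol; the margin that goes with the estimate is 0.5 kcal/mol, the farthest that the span runs from its median; such a margin leaves the continuum model's own error aside. For the step at hand, 13.1 kcal/mol plus 1.5 kcal/mol gives 14.6 kcal/mol, the very value computed in the conductor-like model of toluene, to the tenth; had nothing been added, 1.5 kcal/mol would lie between the two. This step's gas-phase barrier is better taken from ωB97M-V/def2-TZVP, which on the same geometries gives 25.8 kcal/mol.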